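One bond has to be made and one has to be broken in `CO[C:3](=[CH2:2])[O:6][CH2:5][C:7](c1cc(F)cc(F)c1)=[CH2:4]>>CO[C:3]([CH2:2][CH2:4][C:7](c1cc(F)cc(F)c1)=[CH2:5])=[O:6]`: C2-C4 forms and O6-C5 breaks. The starting molecule, `CO[C:3](=[CH2:2])[O:6][CH2:5][C:7](c1cc(F)cc(F)c1)=[CH2:4]`, holds all the atoms of this change in one chain. C3 carries a methoxy group, a double bond to the methylene carbon C2 and a single bond to O6. O6 is joined to the methylene carbon C5, and C5 is joined to C7. C7 carries an aryl ring with two fluorine substituents and a double bond to the methylene carbon C4.

Read along the chain, C2, C3, O6, C5, C7 and C4 make a row of six atoms, and the new bond C2-C4 joins the two ends of that row. The reacting atoms form a ring of six atoms at the transition state. In that ring, C3 stands between C2 and O6 on one side, and C7 stands between C5 and C4 on the other.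

The remaining changes can be read from the product, `[CH2:5]=[C:7]([CH2:4][CH2:2][C:3](=[O:6])OC)c1cc(F)cc(F)c1`. C3-O6 rises to a double bond and C2-C3 drops to a single bond, and C3 is now the carbonyl carbon of a methyl ester. C5-C7 rises to a double bond and C7-C4 drops to a single bond, and the double bond at C7 now runs to C5. All of these changes belong to the same step. The methoxy group stays on C3 and the aryl ring stays on C7.

Where, then, is the fork? Both paths make and break the same bonds and reach the same product, and they differ by name: the boat path and the chair path. On the boat path the six atoms of the ring lie at the saddle point roughly as in the boat form of cyclohexane, and on the chair path roughly as in its chair form. Two shapes of one ring leave three questions open. How high is the barrier on each path? How far apart do the two barriers stand? In what do the two transition states differ?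

For the energies, unless something else is named, an energy here is an electronic energy at ωB97M-V/def2-TZVP on geometries from B3LYP-D3(BJ)/def2-SVP in the gas phase, and a barrier is counted from the reactant at its lowest located minimum. With both paths starting from one reactant, going from the boat path to the chair path lowers the barrier in electronic energy above the reactant at its lowest located minimum at ωB97M-V/def2-TZVP//B3LYP-D3(BJ)/def2-SVP in the gas phase by 3.0 kcal/mol, from 27.2 kcal/mol to 24.2 kcal/mol. In the calculation, the chair path is favoured over the boat path, of the paths computed.

What, then, sets the two saddle points apart? For the charges and bonds there, the bond orders are of Wiberg's kind, in the IAO basis and the charges are IAO charges, at B3LYP-D3(BJ)/def2-SVP. How far along its path does each transition state stand? The transition state is early in both paths. Next come the distances and charges at the two saddle points. The two paths are about the same in the C2-C4 distance, the O6-C5 distance, the charge on O6, the charge on C5 and the charge on C4, all at the transition state. C2 is the atom left to look at, the methylene carbon of the forming bond. The charge on C2 at the boat transition state, -0.38 e, is more negative than that at the chair transition state, -0.35 e.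

Each path ends at the product. On that side, the reaction energy in electronic energy between the separate, relaxed molecules of the two sides at ωB97M-V/def2-TZVP//B3LYP-D3(BJ)/def2-SVP in the gas phase on the boat path, -36.4 kcal/mol, and that on the chair path, -36.6 kcal/mol, are about the same. The barrier question can also be put to the method that supplied the geometries: the barrier in electronic energy above the reactant at its lowest located minimum at B3LYP-D3(BJ)/def2-SVP in the gas phase on the boat path, 22.1 kcal/mol, is higher than that on the chair path, 20.7 kcal/mol.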